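The 2-fluorophenyl member is drawn as `C[Se@@:3]([CH2:9][C:1](c1ccccc1F)=[CH2:5])=[O:6]>>C[Se:3][O:6][CH2:5][C:1](c1ccccc1F)=[CH2:9]`. On the left of the arrow, selenium Se3 carries a methyl group, the oxygen O6 and the methylene carbon C9. C9 is joined to C1, and C1 carries the methylene end C5 through a double bond. The third group on C1 is a 2-fluorophenyl ring. The other member, `[CH2:5]=[C:1]([CH2:9][Se@@:3](C)=[O:6])OC(C)(C)C`, has a tert-butoxy group on C1 in its place, and nothing else differs except the configuration drawn at Se3, which does not affect the barrier. The varied group therefore stands on the central carbon of the three-carbon allyl unit: C1 keeps all its neighbours as drawn, and it lies next to both C5 and C9. On the right of the arrow, C5-O6 forms and C9-Se3 breaks. C1-C9 rises to a double bond, C5-C1 drops to a single bond, and Se3-O6 drops to a single bond. At the transition state, Se3, O6, C5, C1 and C9 form a ring of five atoms.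

The forecaster reasoned that the allyl fragment would take on positive character as selenium kept the departing pair. It reasoned that a group on C1 able to feed electron density into the alkene should support that arrangement, a premise that is probably mistaken, since the empty orbital of an allyl cation lies on the end carbons and has a node at the central one. On that premise, the forecaster argued that the lone pair on the tert-butoxy oxygen would do this directly. The forecaster judged that an aryl ring would be a weaker donor than an alkoxy oxygen and that the ortho fluorine would pull density out of the ring. The forecaster expected the tert-butoxy member to have the lower barrier and gave a figure for the gap.

What follows is electronic energy at ωB97M-V/def2-TZVP on geometries from B3LYP-D3(BJ)/def2-SVP in the gas phase wherever nothing else is named, with each barrier counted from the reactant at its lowest located minimum. On the order of the barriers, the blind forecast that the tert-butoxy member would have the lower barrier does not hold: the barrier in electronic energy above the reactant at its lowest located minimum at ωB97M-V/def2-TZVP//B3LYP-D3(BJ)/def2-SVP in the gas phase for the tert-butoxy member, 23.6 kcal/mol, is higher than that for the 2-fluorophenyl member, 18.3 kcal/mol. The blind forecast of 3.0 kcal/mol for the gap by which the tert-butoxy member would lie below the other, both barriers taken in electronic energy above the reactant at its lowest located minimum at ωB97M-V/def2-TZVP//B3LYP-D3(BJ)/def2-SVP in the gas phase, came out 8.3 kcal/mol too large. Read from one member to the other, the barrier in electronic energy above the reactant at its lowest located minimum at ωB97M-V/def2-TZVP//B3LYP-D3(BJ)/def2-SVP in the gas phase of the 2-fluorophenyl member lies 5.3 kcal/mol below that of the tert-butoxy member.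

Each transition state can now be looked at in turn. By bond order is meant the Wiberg bond order in the IAO basis, by charge the IAO charge, at B3LYP-D3(BJ)/def2-SVP. The group on C1 stands next to C5. The bond closing at C5 is the next thing to look at. C5-O6 at the transition state of the 2-fluorophenyl member, 2.07 Å, is shorter than that bond at the transition state of the tert-butoxy member, 2.16 Å. C9 is the other neighbour of C1. At that end of the allyl unit, C9-Se3 at the transition state of the 2-fluorophenyl member, 2.46 Å, is shorter than that bond at the transition state of the tert-butoxy member, 2.56 Å. Within one transition state the two bonds can also be compared. At the transition state of the tert-butoxy member, C9-Se3 is further along than C5-O6. Along the path, the transition state is central in both members.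

The four atoms that change partners carry charges as well. On the two carbon ends, the charge on C5 at the transition state of the tert-butoxy member, -0.21 e, is more negative than that at the transition state of the 2-fluorophenyl member, -0.16 e, and the charge on C9 at the transition state of the tert-butoxy member, -0.32 e, is more negative than that at the transition state of the 2-fluorophenyl member, -0.29 e. At selenium, the charge on Se3 at the transition state of the tert-butoxy member, 0.73 e, is more negative than that at the transition state of the 2-fluorophenyl member, 0.78 e. At the oxygen, the charge on O6 at the transition state of the tert-butoxy member, -0.72 e, and that at the transition state of the 2-fluorophenyl member, -0.71 e, are about the same. At the end of the step, the reaction energy in electronic energy between the separate, relaxed molecules of the two sides at ωB97M-V/def2-TZVP//B3LYP-D3(BJ)/def2-SVP in the gas phase for the tert-butoxy member, -12.8 kcal/mol, and that for the 2-fluorophenyl member, -12.2 kcal/mol, are about the same. For comparison, the barrier in electronic energy above the reactant at its lowest located minimum at B3LYP-D3(BJ)/def2-SVP in the gas phase for the tert-butoxy member, 13.4 kcal/mol, is higher than that for the 2-fluorophenyl member, 11.2 kcal/mol.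

Does the barrier go along with the C5-O6 distance at the transition state in this pair?

In this pair the lower barrier in electronic energy above the reactant at its lowest located minimum at ωB97M-V/def2-TZVP//B3LYP-D3(BJ)/def2-SVP in the gas phase goes with the shorter C5-O6 distance at the transition state.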